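`CO[C:7]([O:6][CH2:8][C:1](C=O)=[CH2:4])=[CH2:3]`

Two groups sit on the reacting atoms in the reaction as drawn, a methoxy group on C7 and an aldehyde group on C1: `CO[C:7]([O:6][CH2:8][C:1](C=O)=[CH2:4])=[CH2:3]>>CO[C:7](=[O:6])[CH2:3][CH2:4][C:1](C=O)=[CH2:8]`. The step drawn here, read from left to right, is a Claisen-type [3,3]-sigmatropic rearrangement of an allyl vinyl or allyl aryl ether, sulfide or amine.

What is the reactant? It is `[CH2:4]=[C:1](C=O)[CH2:8][O:6][C:7](=[CH2:3])OC`, one open-chain molecule with two carbon-carbon double bonds. At one end of the reacting chain, C3 is a bare methylene end, double-bonded to C7. Besides C3, C7 holds the oxygen of the methoxy group and O6, and O6 links C7 to C8. C8 is a methylene carbon with two hydrogens, joined to C1. Besides C8, C1 holds the aldehyde group and C4, and C4 is a second bare methylene end, double-bonded to C1.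

Which bonds change, and between which atoms? C3-C4 forms, and this joins the two methylene ends. O6-C8 breaks, and this cuts the chain at the oxygen. C7-O6 rises to a double bond. C3-C7 drops to a single bond. C8-C1 rises to a double bond. C1-C4 drops to a single bond. Neither the methoxy group nor the aldehyde group has a bond among these changes.

Which atoms take part in the ring? At the saddle point the reacting atoms C3, C4, C1, C8, O6 and C7 form a ring of six atoms, in the shape of a boat.

What is new in the product, `[CH2:8]=[C:1](C=O)[CH2:4][CH2:3][C:7](=[O:6])OC`? The C3-C4 bond is new, and it places a chain of two methylene carbons between C7 and C1. C7 now bears O6 as a carbonyl oxygen beside the methoxy group, which makes an ester group. C1 keeps its aldehyde group and now bears C8 as a methylene end.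

Geometries from B3LYP-D3(BJ)/def2-SVP; on them electronic energies in the gas phase, barriers from the reactant at its lowest located minimum. 16.4 kcal/mol at B3LYP-D3(BJ)/def2-SVP, 17.2 kcal/mol at B3LYP-D3(BJ)/def2-TZVP: this step's barrier moves by +0.8 kcal/mol between the two. Of its class 2,091 steps are computed alike: for them that move has a median of -1.3 kcal/mol, and eight of ten lie between -2.2 kcal/mol and -0.1 kcal/mol: this step lies over the upper end of that span. In eight of ten or more of these steps the class's median, added to the barrier at B3LYP-D3(BJ)/def2-SVP, gave the barrier at B3LYP-D3(BJ)/def2-TZVP to within 1.2 kcal/mol: on a next step of the class computed alike allow for that much. For this step the sum did not come within the allowance: 15.1 kcal/mol, 2.1 kcal/mol from its barrier at B3LYP-D3(BJ)/def2-TZVP.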